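Notes on one benzylation step, for later. The forecaster had the structures, the list of bonds that change and the question put to it; it had no number from the calculation. Here is what it had in front of it: `c1(Oc2c(c(C)n[c:4]([O-:7])c2[N+]([O-])=O)CC)cc(cc(c1)C)C.[CH2:2](c1ccc(cc1)F)[Br:3]>>O=[N+]([O-])c1[c:4](nc(C)c(c1Oc1cc(C)cc(C)c1)CC)[O:7][CH2:2]c1ccc(cc1)F.[Br-:3]`

The step is an SN2 attack on an alkyl halide by an aryloxide.

Reading the drawing: the substrate is the anion that bears O7, and the fluorobenzyl bromide carries C2 and Br3. O7 sits on C4, a ring carbon between the ring nitrogen and the carbon with the nitro group. C2 is a methylene carbon bonded to Br3 and to the fluorinated ring. O7-C2 forms and C2-Br3 breaks. In the product O7 is bonded to both C4 and C2, and bromide stands alone.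

The forecaster pictured O7 attacking C2 from the side opposite Br3. It reasoned that the charge on O7 would spread onto the ring nitrogen and the nitro group. The forecaster concluded that such an anion would be a poor nucleophile for an oxyanion. It reasoned that a good leaving group and an open primary benzylic carbon would offset this. The forecaster thought the neighbouring aromatic ring would help C2 at the saddle. Both partial bonds there should be stretched, in the forecaster's view. It reasoned that a weak nucleophile should leave O7-C2 less formed and should make C2-Br3 stretch appreciably.

Now the numbers.

Both geometries and energies are those of OrbMol v2, which is a neural network potential.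

Values are gas-phase free energy (298 K and 1 atm, low modes after Grimme), counted from the two partners' complex, unless noted.

For this step the calculation returns a 14.8 kcal/mol barrier. The barrier is that of a single starting conformer.

The blind guess of 14.0 kcal/mol for the barrier turned out 0.8 kcal/mol too low.

On to the saddle point itself. The charges and the Wiberg bond orders are those of GFN2-xTB. The structure there carries O7-C2 with a bond order of 0.28 at the saddle point and C2-Br3 with a bond order of 0.50, beside C4-O7 with a bond order of 1.40. The angle at the benzylic carbon appears as O7-C2-Br3 at 167° at the saddle point. Charge moves between the partners: the substrate has given up charge at the transition state, and the fluorobenzyl bromide has taken up charge at the transition state.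

Lengths next. The new ether bond shows O7-C2 measuring 1.46 Å at the end of the path and O7-C2 measuring 2.05 Å at the transition state.

The forecast of 2.02 Å for O7-C2 lay 0.03 Å too short.

The bond to bromine shows C2-Br3 measuring 1.98 Å at the path's reactant end and C2-Br3 measuring 2.49 Å at the saddle point.

The forecast of 2.38 Å for C2-Br3 turned out 0.11 Å too short. The potential approximates ωB97M-V in def2-TZVPD.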